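Start with the groups next to the moving part, as I do on any new scaffold, and take `c1ccc2c(c[cH:5][c:3](-[n:4]3[c:6]4c(cncc4)n[c:8]3[O:7][C@@H](C)C(=O)O)[c:1]2c1)C1CC1`, molecule A, where a naphthalene meets a fused imidazole and pyridine at N4-C3. Around N4-C3 of molecule A, C6 belongs to a fused ring, C8 bears an ether oxygen, C5 bears a hydrogen and C1 belongs to a fused ring. The ether oxygen O7 leads on to a carbon carrying a methyl group and a carboxylic acid. The naphthalene also holds a cyclopropyl group on the ring carbon opposite C3, and the pyridine nitrogen lies well away from N4.

Next comes `c1cc2cc[c:11]([O:15]C(C)C)[c:12]([c:16]2nc1)-[c:9]1[cH:13]ccc2cccc[c:14]12`, molecule B, where a quinoline at C12 meets a naphthalene at C9. Of the four atoms beside the axis of molecule B, C14 belongs to a fused ring, C13 bears a hydrogen, C11 bears an ether oxygen and C16 belongs to a fused ring. The ether oxygen O15 carries an isopropyl group, and the quinoline ring nitrogen is bonded to C16.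

Last is `[c:17]1(-[c:18]2[c:23]3n(CCO3)n[c:21]2[CH3:20])[c:22]2ccccc2n(C(=O)C)[cH:19]1`, molecule C, which joins a pyrazole at C18 to an indole at C17, with an acetyl group on the indole nitrogen. Next to the axis of molecule C, C22 belongs to a fused ring, C19 bears a hydrogen, C21 bears a methyl group and C23 belongs to a fused ring. The ring fused at C23 has five members: its oxygen is bonded to C23, and an ethylene bridge runs from that oxygen back to a pyrazole nitrogen.

Each shows a turn about the bond between two aromatic rings, through the plane. How do the three barriers rank, from the lowest to the highest? OrbMol v2 (a neural network potential) gave both energies and geometries. For each pair, picture the ring edges sliding past each other as the axis turns.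

At the transition state C8 of molecule A faces C5 and C6 faces C1, and the twist of one ring against the other of molecule A goes from about 65° in the first minimum to 20° in the transition state and to about 65° in the second minimum. Where C8 of molecule A passes C5, O7···H5 closes to 2.10 Å at the saddle.

At the saddle point C11 of molecule B faces C13 and C16 faces C14, and in the first minimum the twist about C12-C9 of molecule B is about 90°, at the transition state 16°, in the second minimum about 80°. On the edge where C11 of molecule B faces C13, the closest contact at the saddle point is O15···H13 at 2.09 Å.

At the saddle point C21 of molecule C faces C19 and C23 faces C22, and the twist about C18-C17 of molecule C goes from about 35° in the first minimum to 1° in the transition structure and to about 35° in the second minimum. The potential was fitted to ωB97M-V/def2-TZVPD. Where C21 of molecule C passes C19, the nearest approach is H20···H19 at 2.22 Å.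

Gas-phase electronic energy is meant, counted from the starting form. The computation yields a barrier of 28.7 kcal/mol for molecule A and a barrier of 35.0 kcal/mol for molecule B. The third scaffold comes out with a barrier of 1.1 kcal/mol for molecule C. A single starting conformer stands behind each barrier. The end of molecule A lies at 0.4 kcal/mol against the start, which counts as level. From the lowest barrier to the highest the order is molecule C, molecule A, molecule B. The end minus the start of molecule B comes to 0.6 kcal/mol, and the two count as level. These are different molecules, so a gap in barrier need not come from the axis alone. The end minus the start of molecule C comes to 0.0 kcal/mol, and the two count as level. Each molecule has one located saddle point here, and others may exist.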